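Look at the two structures with me and ask what somebody without a computer would say. On seeing them, the forecaster thought of a ring closure in which a four-carbon unit adds across a carbon-carbon double bond. Before we follow that thought, let us fix the names: partner A is `[CH2:2]=[CH:7][C:6](=[CH2:4])C`, which bears C2, C4, C6 and C7, and partner B is `[CH2:9]=[CH:8]C(=O)C(F)(F)F`, which bears C8 and C9. Read the drawing for yourself. Two new bonds form, C2-C9 and C4-C8. The methyl group sits on C6, and the trifluoroacetyl group sits on C8. The product `CC1=CCC[C@@H](C(=O)C(F)(F)F)C1` holds a ring of six carbon atoms.

How high would the climb be? The forecaster reasoned that the trifluoroacetyl group pulls electrons strongly and that the barrier should therefore be low for an addition of this type. It reasoned that the methyl group pushes electron density into the four-carbon unit, which should help further.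

What about the two new bonds? The forecaster argued that the acceptor group on C8 should make the two bonds unequal at the saddle point. It expected C2-C9 to be fairly short there, and it expected C4-C8 to remain long.

And where on the path would the saddle point lie? The forecaster reasoned that a strongly activated partner and an energy-releasing ring closure should put the transition state on the reactant side. It expected both forming bonds to stand above their final lengths there.

Now to the calculation, beginning with geometry. The reacting atoms form a ring of six atoms at the saddle point, in an endo arrangement, with the trifluoroacetyl carbonyl group s-cis to the C8-C9 double bond. The optimised saddle point has C2-C9 measuring 2.01 Å at the transition state. On this distance, the forecast of 2.05 Å for C2-C9 was 0.04 Å too long, which counts as a hit. What of the other new bond? Here the geometry shows C4-C8 measuring 2.70 Å. The forecast of 2.60 Å for C4-C8 was 0.10 Å too short, which counts as a hit. For scale, the same two contacts end as C2-C9 measuring 1.55 Å at the product end of the path and C4-C8 measuring 1.56 Å.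

How far has the bonding come at that point? One convention is needed: charges are IAO charges and bond orders are Wiberg bond orders in the IAO basis, at B3LYP-D3(BJ)/def2-SVP. By that count, C2-C9 has made 48% of its change in bond order at the transition state, and C4-C8 has made 16% of its change in bond order. Averaged over both, the two forming bonds have made 32% of their change in bond order on average. As for the place of the saddle point on the path, the blind forecast that the transition state would be early holds: the saddle point is early.

You may also ask which way the electrons move between the two molecules. The frontier orbitals speak to that: the gap from the HOMO of partner A to the LUMO of partner B at B3LYP-D3(BJ)/def2-SVP, 3.7 eV, is smaller than the gap from the HOMO of partner B to the LUMO of partner A at B3LYP-D3(BJ)/def2-SVP, 7.2 eV. In the charges, partner A has given up 0.20 e of charge at the transition state.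

That leaves the energies, and a second convention: what follows is electronic energy at ωB97M-V/def2-TZVP on geometries from B3LYP-D3(BJ)/def2-SVP in the gas phase wherever nothing else is named, with each barrier counted from the separated molecules. The ring closure ends with a reaction energy in electronic energy between the separate, relaxed molecules of the two sides at ωB97M-V/def2-TZVP//B3LYP-D3(BJ)/def2-SVP in the gas phase that comes to -47.2 kcal/mol. How high is the climb? The level used for the geometry alone yields a barrier of 3.0 kcal/mol in electronic energy above the separated molecules at B3LYP-D3(BJ)/def2-SVP in the gas phase. The single-point energy on that geometry comes out as a barrier of 11.4 kcal/mol in electronic energy above the separated molecules at ωB97M-V/def2-TZVP//B3LYP-D3(BJ)/def2-SVP in the gas phase. Regarding this height, the blind forecast of 13.0 kcal/mol for the barrier in electronic energy above the separated molecules at ωB97M-V/def2-TZVP//B3LYP-D3(BJ)/def2-SVP in the gas phase was 1.6 kcal/mol too high, which counts as a hit.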